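The question: for the step `CCC[C@@H:4]([CH2:3]C)[N+:5](C)(C)[O-:1]>>CCC/[CH:4]=[CH:3]/C.C[N:5](C)[OH:1]`, how high is the barrier and what does the transition state look like?

The forecaster thought that O1 would pull H3 off C3 in one concerted cycle. The step drawn here, read from left to right, is a Cope elimination.

The reactant `CCC[C@@H:4]([CH2:3]C)[N+:5](C)(C)[O-:1]` has N5 with a formal positive charge, bonded to two methyl groups, to O1 and to C4. O1 bears a formal negative charge. C4 carries a propyl chain and is joined to C3, which carries H3 and a methyl group. The products are the alkene `C/[CH:3]=[CH:4]/CCC` and the hydroxylamine `C[N:5](C)[OH:1]`. Across the step H3-O1 forms, H3-C3 and C4-N5 break, and C3-C4 rises to a double bond. In the second product N5 is neutral and keeps O1 and both methyl groups, and the former H3 now sits on O1. In the first product C3 and C4 are the two carbons of the double bond, with the methyl group on C3 and the propyl chain on C4.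

The forecaster reasoned that the basic oxide oxygen and the single cycle of bond changes would keep the barrier in check. It thought that bringing H3 and O1 to the same side would cost some energy. It judged that the transfer of H3 to O1 would be favourable. The forecaster reasoned that C4-N5 would lengthen because the separation of charge would be relieved as N5 lost its positive charge. It expected H3-C3 to be partly broken at the transition state with H3 partway toward O1. The forecaster concluded from these lengths that the transition state would be central.

The barrier comes first, then the bonds one at a time. For the energies, unless something else is named, an energy here is an electronic energy at ωB97M-V/def2-TZVP on geometries from B3LYP-D3(BJ)/def2-SVP in the gas phase and a barrier is counted from the reactant at its lowest located minimum. The calculation finds a barrier that comes to 26.5 kcal/mol above the reactant at its lowest located minimum, in electronic energy at ωB97M-V/def2-TZVP//B3LYP-D3(BJ)/def2-SVP in the gas phase. The blind forecast of 29.0 kcal/mol for the barrier in electronic energy above the reactant at its lowest located minimum at ωB97M-V/def2-TZVP//B3LYP-D3(BJ)/def2-SVP in the gas phase lies 2.5 kcal/mol over the calculated value. For the step as a whole there is a reaction energy that comes to 3.4 kcal/mol between the separate, relaxed molecules of the two sides, in electronic energy at ωB97M-V/def2-TZVP//B3LYP-D3(BJ)/def2-SVP in the gas phase.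

Now the geometry and the electrons of the saddle point. By bond order is meant the Wiberg bond order in the IAO basis, by charge the IAO charge, at B3LYP-D3(BJ)/def2-SVP. At C3 the path starts from an H3-C3 distance of 1.10 Å at the reactant end of the path and arrives at an H3-C3 distance of 1.31 Å at the transition state. The forecast of 1.35 Å for H3-C3 is 0.04 Å longer than the calculated value and counts as a hit. At the nitrogen end the optimised structures have a C4-N5 distance of 1.55 Å at the reactant end of the path and then a C4-N5 distance of 2.14 Å at the transition state. The forecast of 2.05 Å for C4-N5 is 0.09 Å shorter than the calculated value and counts as a hit. The new bond on oxygen stands at an H3-O1 distance of 1.30 Å and ends with an H3-O1 distance of 0.97 Å at the product end of the path.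

What moves at the saddle point? The structure there has a single imaginary frequency of 930i cm-1. In that motion, H3-O1 makes up 54% of the stretching of the three forming and breaking bonds in the imaginary mode, and H3-C3 makes up 45% of the stretching of the three forming and breaking bonds in the imaginary mode. For the remaining bond, C4-N5 makes up 1% of the stretching of the three forming and breaking bonds in the imaginary mode. The atoms of the transfer are arranged with an angle H3-C3-C4-N5 of -5° at the transition state.

The charges along the transfer come next. The oxide end shows O1 with a charge of -0.72 e at the reactant end of the path and then O1 with a charge of -0.50 e at the transition state. The travelling atom shows H3 with a charge of 0.14 e at the reactant end of the path and then H3 with a charge of 0.23 e at the transition state. The carbon that gives it up shows C3 with a charge of -0.22 e at the reactant end of the path and then C3 with a charge of -0.28 e at the transition state.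

The bond orders give the state of each bond at the saddle point. The computed structure has H3-O1 with a bond order of 0.39, and the carbon pair of the future double bond has C3-C4 with a bond order of 1.33. Of the two breaking bonds, the bond order of C4-N5 at the transition state, 0.37, is smaller than that of H3-C3, 0.49.

How far has each bond come along its way? For the hydrogen in transit, H3-C3 has covered 49% of the way to its product bond order at the transition state, and H3-O1 has covered 47% of the way to its product bond order. At the transition state, H3-C3 and H3-O1 are about equally far along. On the side of the nitrogen, C4-N5 has covered 59% of the way to its product bond order at the transition state. Over the whole set, the three forming and breaking bonds have made 52% of their change in bond order on average. The blind forecast that the transition state would be central holds: the saddle point is central.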